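`C[C:5](C#N)=[N+:1]=[N-:9].CC/[CH:7]=[N:2]/C`

Five atoms make up the ring in which the bonds change: C5, N1 and N9 on one side, N2 and C7 on the other. The reaction as drawn is `C[C:5](C#N)=[N+:1]=[N-:9].CC/[CH:7]=[N:2]/C>>CC[C@H:7]1[C@:5](C)(C#N)[N:1]=[N:9][N:2]1C`. The step drawn here, read from left to right, is a 1,3-dipolar cycloaddition of a diazo compound to an imine. Partner A is `C[C:5](C#N)=[N+:1]=[N-:9]`, which bears N1, C5 and N9, and partner B is `CC/[CH:7]=[N:2]/C`, which bears N2 and C7.

C5 carries a methyl group and a cyano group and is doubly bonded to N1, the central nitrogen of the chain, which bears a formal positive charge. N9, at the end of that chain, bears a formal negative charge. C7 carries an ethyl group and one hydrogen and is doubly bonded to N2, which carries a methyl group. Two bonds form: C5-C7 and N9-N2. C5-N1 drops to a single bond, and C7-N2 drops to a single bond.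

Do both new bonds arrive through a single saddle point, or does an intermediate lie between the two ends of the path? The path runs in one stage. The saddle point has a single imaginary frequency of 419i cm-1. C5-C7 makes up 58% of the stretching of the two forming bonds in the imaginary mode, and N9-N2 makes up 42% of the stretching of the two forming bonds in the imaginary mode.

How far apart do the reacting atoms stand at that point? The optimised structure has C5-C7 at 2.13 Å and N9-N2 at 2.07 Å at the transition state. The finished ring has C5-C7 at 1.55 Å at the product end of the path and N9-N2 at 1.36 Å.

Distances alone leave open how much bonding has developed. Here, by bond order is meant the Wiberg bond order in the IAO basis, by charge the IAO charge, at B3LYP-D3(BJ)/def2-SVP. How far has each new bond come? The saddle point carries C5-C7 with a bond order of 0.42 at the transition state and N9-N2 with a bond order of 0.38. C5-C7 has made 44% of its change in bond order, and N9-N2 has made 32% of its change in bond order. The calculation assigns the pair a synchronicity of 0.85 at the transition state. On average the two forming bonds stand at 38% of their change in bond order at the transition state, and the saddle point is early.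

What remains of the bonds in the two starting molecules? In the same structure stand C5-N1 with a bond order of 1.08 at the transition state, C7-N2 with a bond order of 1.49 and N1-N9 with a bond order of 2.32.

Does charge pass between the two molecules, and in which direction? Partner A has given up 0.03 e of charge at the transition state, and partner B has taken up 0.03 e of charge at the transition state.

How high is the climb to this structure? The setting, unless another is named: free energy (harmonic, 1 M), ωB97M-V/def2-TZVP//B3LYP-D3(BJ)/def2-SVP, the gas phase, with a barrier measured from the complex of the two partners. For this step the calculation gives a barrier of 31.1 kcal/mol at ωB97M-V/def2-TZVP//B3LYP-D3(BJ)/def2-SVP in the gas phase, in free energy (harmonic, 1 M), above the complex of the two partners.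

What does it cost, in electronic energy, to bend each partner into shape? The electronic distortion energy of partner B at B3LYP-D3(BJ)/def2-SVP in the gas phase, 12.1 kcal/mol, is smaller than that of partner A, 27.5 kcal/mol. The 27.5 kcal/mol of electronic energy to distort partner A, the 12.1 kcal/mol of electronic energy to distort partner B and the electronic interaction energy of -20.0 kcal/mol between them add up to the barrier of 19.6 kcal/mol in electronic energy above the separated molecules at B3LYP-D3(BJ)/def2-SVP in the gas phase.

Where does the step end, once the ring has closed? The path finishes with a -13.0 kcal/mol reaction energy at ωB97M-V/def2-TZVP//B3LYP-D3(BJ)/def2-SVP in the gas phase, in free energy (harmonic, 1 M), between the minima at the two ends of the path.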